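`C[SiH:8](C)[CH2:7][C:3](C1CCCC1)=[O:9]`

In the reactant, Si8 carries two methyl groups and a hydrogen and is bonded to the methylene carbon C7. C7 is joined to the carbonyl carbon C3, which bears O9 and a cyclopentyl ring. The step as drawn is `C[SiH:8](C)[CH2:7][C:3](C1CCCC1)=[O:9]>>C[SiH:8](C)[O:9][C:3](C1CCCC1)=[CH2:7]`. Si8-O9 forms and Si8-C7 breaks, while C3-O9 drops to a single bond and C7-C3 rises to a double bond. The step drawn here, read from left to right, is a 1,3-shift of a silyl group from carbon to oxygen.

The forecaster pictured Si8 bonded at once to C7 and to O9 in a small ring. It expected that ring and the partial breaking of Si8-C7 to cost energy. A silicon with only two methyl groups and a hydrogen should reach O9 easily and moderate that cost. The forecaster argued that the stronger silicon-oxygen bond would outweigh the exchange of a carbon-oxygen double bond for a carbon-carbon double bond. It assumed that the terminal methylene at C7 would add no special stabilisation. The step should therefore run clearly downhill.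

Energies are given in electronic energy at ωB97M-V/def2-TZVP//B3LYP-D3(BJ)/def2-SVP in the gas phase, unless something else is named, and a barrier is counted from the reactant at its lowest located minimum. The climb to the saddle point comes to a barrier of 30.4 kcal/mol in electronic energy above the reactant at its lowest located minimum at ωB97M-V/def2-TZVP//B3LYP-D3(BJ)/def2-SVP in the gas phase. The blind forecast of 31.0 kcal/mol for the barrier in electronic energy above the reactant at its lowest located minimum at ωB97M-V/def2-TZVP//B3LYP-D3(BJ)/def2-SVP in the gas phase was 0.6 kcal/mol too high, which counts as a hit.

The minimum at the reactant end of the path is a starting point of its own. Here the calculation has a barrier of 29.0 kcal/mol in electronic energy above the minimum at the reactant end of the path at ωB97M-V/def2-TZVP//B3LYP-D3(BJ)/def2-SVP in the gas phase.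

The same structures can be re-evaluated at other levels. With the saddle point and the minima on both sides kept as optimised at B3LYP-D3(BJ)/def2-SVP, the barrier in electronic energy above the reactant at its lowest located minimum in the gas phase comes to 33.7 kcal/mol at B3LYP-D3(BJ)/def2-SVP, 34.1 kcal/mol at M06-2X/6-311+G(d,p), 32.3 kcal/mol at M06-2X/6-31G(d) and 30.4 kcal/mol at ωB97M-V/def2-TZVP. In electronic energy in the gas phase, the change from B3LYP-D3(BJ)/def2-SVP to M06-2X/6-31G(d)//B3LYP-D3(BJ)/def2-SVP lowers the barrier, counted from the reactant at its lowest located minimum, by 1.4 kcal/mol. Next, in electronic energy in the gas phase, the change from B3LYP-D3(BJ)/def2-SVP to M06-2X/6-311+G(d,p)//B3LYP-D3(BJ)/def2-SVP moves the barrier, counted from the reactant at its lowest located minimum, by 0.4 kcal/mol, which counts as about the same.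

The step ends with a -9.5 kcal/mol reaction energy in electronic energy between the minima at the two ends of the path at ωB97M-V/def2-TZVP//B3LYP-D3(BJ)/def2-SVP in the gas phase. Beside it stands a -7.4 kcal/mol reaction energy in electronic energy between the minima at the two ends of the path at B3LYP-D3(BJ)/def2-SVP in the gas phase. The final count is a -9.1 kcal/mol reaction energy in electronic energy between the separate, relaxed molecules of the two sides at ωB97M-V/def2-TZVP//B3LYP-D3(BJ)/def2-SVP in the gas phase. The blind forecast of -16.0 kcal/mol for the reaction energy in electronic energy between the separate, relaxed molecules of the two sides at ωB97M-V/def2-TZVP//B3LYP-D3(BJ)/def2-SVP in the gas phase was 6.9 kcal/mol too low.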